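`C=[C:9]1[O:1][C:6](=O)[C@:5]1(C)C(=O)OCC`

On the reactant's ring, C5 bears a methyl group and an ethyl ester group, C9 bears a methylene end through a double bond, and C6 bears a carbonyl oxygen. The step as drawn is `C=[C:9]1[O:1][C:6](=O)[C@:5]1(C)C(=O)OCC>>C=[C:9]=[O:1].CCOC(=O)[C:5](C)=[C:6]=O`.

As drawn, from left to right, this step is a [2+2] cycloreversion of a 4-alkylidene beta-lactone to two ketenes.

What stands on each side? The left side holds one molecule, `C=C1OC(=O)[C@]1(C)C(=O)OCC`, and its ring has four members: three carbons and one oxygen. The right side holds two molecules: the unsubstituted ketene `C=C=O` and the substituted ketene `CCOC(=O)C(C)=C=O`.

Where do the ring atoms end up? O1 and C9 form the carbonyl part of the unsubstituted ketene. C5 and C6 form the two linked carbons of the substituted ketene, whose methyl and ethyl ester groups both stand on C5.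

Which bonds are gone? Two ring bonds break: C5-C9, which joins the carbon bearing the ester group to the carbon bearing the methylene end, and C6-O1, which joins the carbonyl carbon to the ring oxygen.

Which bonds are new on the product side? C5-C6 rises to a double bond, and O1-C9 rises to a double bond. Each of these two pairs is joined by a single bond on the left side.

In this class one molecule becomes two; a single level serves throughout, B3LYP-D3(BJ)/def2-SVP in the gas phase, for geometries and harmonic frequencies too; for both reaction energies the reactant side's energy is taken off the product side's: a difference between the separate, relaxed molecules of the two sides.

This step's reaction energy is 21.3 kcal/mol in electronic energy and 16.7 kcal/mol with zero-point energy: a correction of -4.6 kcal/mol.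

The correction is a change in zero-point energy, the energy that every vibration keeps even at absolute zero: where one molecule splits, some of its vibrations turn into translation and rotation of the two parts, which takes from the product side's zero-point energy.

Whatever the class, over 8,144 computed steps in which one molecule becomes two, the largest with 24 non-hydrogen atoms, around a median of -3.8 kcal/mol, four in five of the corrections lie from -5.0 kcal/mol to -2.4 kcal/mol; for a step whose class is not counted, that gives: electronic reaction energy less 3.8 kcal/mol, margin 1.4 kcal/mol.

Within the class, over 54 counted steps, the correction has its median at -4.9 kcal/mol; -5.3 kcal/mol to -4.5 kcal/mol holds four of five; this step's own correction lies inside that range.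

With the class known, take 4.9 kcal/mol off a further step's electronic reaction energy to get the one with zero-point energy, with a margin of 0.4 kcal/mol (how far that range reaches from its median); both margins are on the correction between the two kinds of energy, neither on the level's own error.

The coarser rule, worked on this step, gives 17.5 kcal/mol where the calculation has 16.7 kcal/mol: 0.8 kcal/mol apart, inside the coarser rule's margin of 1.4 kcal/mol.

By the class's rule the estimate is 21.3 kcal/mol less 4.9 kcal/mol, or 16.4 kcal/mol: a gap of 0.3 kcal/mol to the computed 16.7 kcal/mol, inside that rule's margin of 0.4 kcal/mol; here the class's rule comes nearer.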